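`C1CC1[C:3]#[N+:6][O-:8].C[C:5]#[CH:7]`

Study notes, for later. The ring to keep in view has five atoms: C3, N6 and O8 from one molecule, C5 and C7 from the other. The whole step as drawn: `C1CC1[C:3]#[N+:6][O-:8].C[C:5]#[CH:7]>>C[c:5]1[o:8][n:6][c:3](C2CC2)[cH:7]1`. As drawn, from left to right, this step is a 1,3-dipolar cycloaddition of a nitrile oxide to an alkyne.

Left side to start with. The nitrile oxide `C1CC1[C:3]#[N+:6][O-:8]` is a chain of three atoms, C3, N6 and O8. C3 carries the cyclopropyl group and is drawn with a triple bond to N6. N6 carries the formal plus charge, O8 carries the formal minus charge, and the two are joined by a single bond. The alkyne `C[C:5]#[CH:7]` has its triple bond between C5 and C7. C5 carries the methyl group, and C7 carries a hydrogen.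

The right side is `C[c:5]1[o:8][n:6][c:3](C2CC2)[cH:7]1`. Here C3, N6, O8, C5 and C7 stand in one ring, with the methyl group still on C5, the cyclopropyl group still on C3 and the hydrogen still on C7. Going around that ring: O8 is joined to N6 and C5, C5 to C7, C7 to C3, and C3 to N6. Two bonds form: C3-C7 and O8-C5. C3-N6 and C7-C5 are drawn triple on the left and are ring bonds on the right. N6-O8 stays in the ring too.

Conventions for the numbers. What follows is electronic energy at B3LYP-D3(BJ)/def2-SVP in the gas phase, with each barrier counted from the complex of the two partners, wherever nothing else is named. By bond order is meant the Wiberg bond order in the IAO basis.

The atoms to follow are C3 and C7, O8 and C5, and what is open is the place of the maximum on the path. Where does the transition state lie? The transition state is reached at 22% of the stretch of the path in which the bonds change. At the transition state the two forming bonds stand, on average, at 18% of their change in bond order; under 40% counts as early and over 60% as late, so it is early; the per cent of the stretch measures something else, the place on the way.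

How high is the climb to it? The calculation gives a barrier of 16.5 kcal/mol in electronic energy above the complex of the two partners at B3LYP-D3(BJ)/def2-SVP in the gas phase. Beside it stands a barrier of 18.6 kcal/mol in electronic energy above the complex of the two partners at ωB97M-V/def2-TZVP//B3LYP-D3(BJ)/def2-SVP in the gas phase.

Next, the distances between C3 and C7 and between O8 and C5: the point at 25% of the stretch of the path in which the bonds change has an electronic energy at B3LYP-D3(BJ)/def2-SVP in the gas phase of 16.3 kcal/mol above the complex of the two partners, with 2.15 Å for C3-C7 (bond order 0.32), 2.37 Å for O8-C5 (0.20).

Two new bonds on one path: do they change together or one after the other? Along the path C3-C7 changes before O8-C5. Bond by bond, C3-C7 reaches half of its change at 42% of the stretch of the path in which the bonds change, and O8-C5 reaches half of its change at 57% of that stretch. The path runs in one stage.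

Back to C3-C7 and O8-C5: the point at 100% of the stretch of the path in which the bonds change has an electronic energy at B3LYP-D3(BJ)/def2-SVP in the gas phase of 68.1 kcal/mol below the complex of the two partners, with 1.47 Å for C3-C7 (bond order 1.19), 1.44 Å for O8-C5 (1.07). At 100% of that stretch the path is not yet at its end: the energy there lies 7.9 kcal/mol above the minimum at the product end of the path. The computed step has a reaction energy of -76.0 kcal/mol in electronic energy between the minima at the two ends of the path at B3LYP-D3(BJ)/def2-SVP in the gas phase.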